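Let us begin at the reactant end of the path, with the ring in `C[Si](C)(C)O[C:5]1=[CH:8][CH2:1]S[CH2:3]1`, and read it atom by atom. You have five ring atoms: sulfur, C1, C8, C5 and C3. C5 and C8 share the one double bond of the ring. C5 also carries the trimethylsilyloxy group, through its oxygen, and C8 holds a single hydrogen. C1 and C3 are the two carbons joined to sulfur, and each of them holds two hydrogens. We will name one hydrogen on each carbon: H1 on C1, H3 on C3. Keep your eye on those two atoms, which start on carbons that share sulfur as a neighbour.

Now the whole step as drawn: `C[Si](C)(C)O[C:5]1=[CH:8][CH2:1]S[CH2:3]1>>C[Si](C)(C)O[c:5]1[cH:8][cH:1]s[cH:3]1.[H][H]`. The step drawn here, read from left to right, is a loss of dihydrogen from a five-membered ring (a 1,4-elimination across the ring).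

Compare the two sides and you can list what the drawing demands. Two bonds break, H1-C1 and C3-H3, and one forms, H1-H3. The new molecule `[H][H]` stands on the right beside the ring `C[Si](C)(C)O[c:5]1[cH:8][cH:1]s[cH:3]1`. Write that ring with alternating double bonds, and you can read off the rest: C1-C8 rises to a double bond, C5-C3 rises to a double bond, and C8-C5 drops to a single bond.

Before we walk the path, note that here the level is B3LYP-D3(BJ)/def2-SVP in the gas phase, energies are told in electronic energy and a barrier is measured from the minimum at the reactant end of the path, save where something else is named. Bond orders are Wiberg bond orders in the IAO basis and charges are IAO charges.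

Look at H1 and H3, and at the carbons C1 and C3 that hold them. 6% of the way along the stretch of the path in which the bonds change, the electronic energy at B3LYP-D3(BJ)/def2-SVP in the gas phase lies 36.9 kcal/mol above the minimum at the reactant end of the path; H1-H3 measures 1.52 Å (bond order 0.06), H1-C1 measures 1.24 Å (0.85), C3-H3 measures 1.24 Å (0.85).

Where does the transition state lie? The transition state comes at 36% of the stretch of the path in which the bonds change. For the climb to it, the calculation has a barrier that comes to 61.7 kcal/mol above the minimum at the reactant end of the path, in electronic energy at B3LYP-D3(BJ)/def2-SVP in the gas phase. Right beside that stands a barrier that comes to 64.9 kcal/mol above the minimum at the reactant end of the path, in electronic energy at ωB97M-V/def2-TZVP//B3LYP-D3(BJ)/def2-SVP in the gas phase.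

How far have the bonds come at that saddle point, then? Early or late is judged here by the bond orders: on average the three forming and breaking bonds have come 50% of their way at the transition state (early under 40%, late over 60%), which makes it central; the place on the way, in per cent of the stretch, is a second measure.

Now compare the two bonds to carbon, C3-H3 and H1-C1. How do they stand at the transition state? At the transition state, C3-H3 and H1-C1 are about equally far along.

Do those two bonds change together, or one after the other? Along the path C3-H3 and H1-C1 change together.

And what about C3-H3 beside the new bond H1-H3? Along the path C3-H3 and H1-H3 change together. Along the path the bonds change in one stage.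

Go on past the saddle point and return to H1-H3, with H1-C1 and C3-H3 beside it. 49% of the way along the stretch of the path in which the bonds change, the electronic energy at B3LYP-D3(BJ)/def2-SVP in the gas phase lies 58.9 kcal/mol above the minimum at the reactant end of the path; H1-H3 measures 0.90 Å (bond order 0.65), H1-C1 measures 1.68 Å (0.27), C3-H3 measures 1.68 Å (0.27).

From the point at 49% of that stretch the energy has 41.4 kcal/mol yet to fall to the minimum at the product end of the path. For the whole step, the calculation finds a 17.5 kcal/mol reaction energy between the minima at the two ends of the path, in electronic energy at B3LYP-D3(BJ)/def2-SVP in the gas phase.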